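What could the forecaster see? It saw the drawn structures, the bonds that change, the level and the medium. It saw no number of the calculation: no barrier, no distance, no bond order. The step as drawn runs `[CH2:2]=[NH+:8][CH2-:9].c1cncc(C[C:4]#[CH:6])c1>>c1cncc(C[C:4]2=[CH:6][CH2:2][NH:8][CH2:9]2)c1`.

As drawn, from left to right, this step is a 1,3-dipolar cycloaddition of an azomethine ylide to an alkyne.

Partner A is `[CH2:2]=[NH+:8][CH2-:9]`, which bears C2, N8 and C9, and partner B is `[CH:6]#[C:4]Cc1cccnc1`, which bears C4 and C6.

What do the drawings settle? In partner A, N8 stands between the carbons C2 and C9; N8 carries the formal positive charge and C9 the formal negative one. In partner B, C6 is the terminal carbon of the triple bond, and C4 bears the pyridylmethyl group. The bonds C2-C6 and C9-C4 form, and a ring of five atoms closes. The triple bond between C6 and C4 becomes a double bond in the product, and the double bond between C2 and N8 becomes a single bond.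

Everything beyond that had to be reasoned. The forecaster reasoned that the unsubstituted ylide would be a strong, high-lying donor. It thought the alkyne only weakly activated. From these two judgments the forecaster inferred a small orbital gap and expected a low barrier above the complex. The forecaster judged C6 to be the more accessible carbon. It expected C2-C6 to be the shorter forming bond and C9-C4 the longer one. The forecaster reasoned that a strongly exothermic step should have an early transition state.

What has to be known first is how the two ends of the path compare in energy. The setting, unless another is named: electronic energy, ωB97M-V/def2-TZVP//B3LYP-D3(BJ)/def2-SVP, the gas phase, with a barrier measured from the complex of the two partners. End to end, the step comes to a reaction energy of -82.4 kcal/mol at ωB97M-V/def2-TZVP//B3LYP-D3(BJ)/def2-SVP in the gas phase, in electronic energy, between the minima at the two ends of the path.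

How high is the climb in between? The calculation arrives at a 6.2 kcal/mol barrier at ωB97M-V/def2-TZVP//B3LYP-D3(BJ)/def2-SVP in the gas phase, in electronic energy, above the complex of the two partners. The blind forecast of 8.5 kcal/mol for the barrier in electronic energy above the complex of the two partners at ωB97M-V/def2-TZVP//B3LYP-D3(BJ)/def2-SVP in the gas phase lies 2.3 kcal/mol over the calculated value.

What does it take to bring each molecule into its shape at the saddle point? For one, the cost is 4.5 kcal/mol of electronic energy to distort partner A into its transition-state shape at B3LYP-D3(BJ)/def2-SVP in the gas phase. Beside it stands 6.0 kcal/mol of electronic energy to distort partner B into its transition-state shape at B3LYP-D3(BJ)/def2-SVP in the gas phase. And what acts between the two once they are in that shape? Against those costs stands an electronic interaction energy of -12.2 kcal/mol between the two distorted partners at the transition state at B3LYP-D3(BJ)/def2-SVP in the gas phase.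

Next comes the geometry: how long are the new bonds at the saddle point? The optimised structure has a C2-C6 distance of 2.52 Å at the transition state. The forecast of 2.22 Å for C2-C6 is 0.30 Å shorter than the calculated value. The bond to the substituted carbon appears as a C9-C4 distance of 2.50 Å. The forecast of 2.32 Å for C9-C4 is 0.18 Å shorter than the calculated value. Set side by side, C2-C6 at the transition state, 2.52 Å, and C9-C4, 2.50 Å, are about the same. For scale, the path ends with a C2-C6 distance of 1.51 Å at the product end of the path and a C9-C4 distance of 1.52 Å.

Distance alone leaves a question open: how much bonding exists at the saddle point? The bond orders are of Wiberg's kind, in the IAO basis and the charges are IAO charges, at B3LYP-D3(BJ)/def2-SVP. The structure carries a bond order of 0.21 for C2-C6 at the transition state and a bond order of 0.20 for C9-C4. And the bonds of the partners that must give way? The same structure has a bond order of 1.36 for C2-N8, a bond order of 2.65 for C6-C4 and a bond order of 1.36 for N8-C9.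

What share of the whole change is that? C2-C6 stands at 21% of its change in bond order, and C9-C4 stands at 20% of its change in bond order. The two forming bonds have made 20% of their change in bond order on average. Where, then, does the transition state stand on the path? The blind forecast that the transition state would be early holds: the transition state is early.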